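`Br[C:4]([CH:6]=[CH2:2])=[CH2:1].C[CH:5]=[O:3]>>C[C@H:5]1[CH2:2][CH:6]=[C:4](Br)[CH2:1][O:3]1`

`Br[C:4]([CH:6]=[CH2:2])=[CH2:1].C1CC1[CH:5]=[O:3]>>Br[C:4]1=[CH:6][CH2:2][C@H:5](C2CC2)[O:3][CH2:1]1`

Read from left to right, both reactions drawn here are of one class: each is a hetero-Diels-Alder reaction of a diene with a heterodienophile.

Both reactions start from the same diene, a butadiene with the carbon chain C1, C4, C6, C2, its double bonds at C4-C1 and C2-C6, and a bromine atom on C4. In both, the partner is an aldehyde whose carbon-oxygen double bond, C5-O3, serves as the heterodienophile. The same two new bonds are drawn in each reaction: C2-C5 forms between one diene end and the aldehyde carbon, and C1-O3 forms between the other diene end and the aldehyde oxygen. No atom is parted from a neighbour. C5-O3, C4-C1 and C2-C6 each drop to a single bond, and C6-C4 rises to a double bond. In the methyl member the aldehyde is acetaldehyde, with a methyl group on C5; in the cyclopropyl member it is cyclopropanecarbaldehyde, with a cyclopropyl ring joined to C5 through one ring carbon. That group is the one difference, and it sits directly on an atom that gains a bond, C5 being one end of C2-C5. Each product is a six-membered ring of O3, C1, C4, C6, C2 and C5, a dihydropyran with bromine on the alkene carbon C4 and the varied group on C5, next to the ring oxygen.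

The geometries come from B3LYP-D3(BJ)/def2-SVP for both levels; every barrier below is an electronic energy in the gas phase; no lower barrier is named where the two lie within 1.0 kcal/mol; either member's barrier starts from the separated molecules.

At M06-2X/def2-TZVP the calculation gives 27.1 kcal/mol for the methyl member and 29.4 kcal/mol for the cyclopropyl member; the gap is 2.3 kcal/mol, and the lower barrier is the methyl member's.

At ωB97M-V/def2-TZVP the barrier is 27.5 kcal/mol for the methyl member and 29.3 kcal/mol for the cyclopropyl member; between the two lies a gap of 1.8 kcal/mol, the methyl member being the lower.

Between M06-2X/def2-TZVP and ωB97M-V/def2-TZVP the two barriers move by +0.4 kcal/mol (the methyl member) and -0.1 kcal/mol (the cyclopropyl member); taken as the cyclopropyl member's barrier less the methyl member's, the gap is +2.3 kcal/mol at M06-2X/def2-TZVP and +1.8 kcal/mol at ωB97M-V/def2-TZVP, a move of 0.5 kcal/mol.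

Across 527 counted pairs of 530 reactions in this class, a gap moves by 0.2 kcal/mol in the median where a barrier moves by 0.5 kcal/mol (sizes alone), and by 0.4 kcal/mol or less in eight pairs of ten; among the 379 pairs with a called gap at M06-2X/def2-TZVP the order is the same at ωB97M-V/def2-TZVP for 361, the other way round for none and too close to call for 18; the count takes in this pair too.

As for a further pair of this class, the gap at M06-2X/def2-TZVP carries over to ωB97M-V/def2-TZVP as it is, within 0.4 kcal/mol in eight cases of ten; the barriers themselves move at least twice as far: 0.5 kcal/mol in the median against 0.2 kcal/mol; these numbers are on the change of level alone, not on how true either level is.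

This pair's own move of the gap, 0.5 kcal/mol, lies beyond the 0.4 kcal/mol that covers eight cases of ten; the methyl member has the lower barrier at M06-2X/def2-TZVP and at ωB97M-V/def2-TZVP alike: the order holds.

How often such an estimate holds was counted on some computed cases of the class; for further cases it may hold less often.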